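`n1(ncc2c1[n:9]cc(C(N(C)CC=C)=O)c2N)CCC#CC.C[CH2:5][Br:2]`

Two bonds are at stake, N9-C5 and C5-Br2, in `n1(ncc2c1[n:9]cc(C(N(C)CC=C)=O)c2N)CCC#CC.C[CH2:5][Br:2]>>C[CH2:5][n+:9]1c2n(ncc2c(c(C(=O)N(C)CC=C)c1)N)CCC#CC.[Br-:2]`. N9-C5 forms, and C5-Br2 breaks.

As drawn, the step is a halide displacement at carbon by the ring nitrogen of a pyridine-type ring.

What surrounds the reacting atoms? The substrate is built from a six-membered ring fused to a five-membered ring. N9 belongs to the six-membered ring, where it stands between a ring carbon bearing one hydrogen and a fusion carbon, and it carries no group of its own. That fusion carbon is bonded to a nitrogen of the five-membered ring, and this nitrogen bears a chain with a carbon-carbon triple bond. The amino group and the amide group sit on two neighbouring carbons of the six-membered ring, and neither carbon is bonded to N9. In the bromoethane, C5 carries a methyl group, two hydrogens and Br2. In the product, N9 bears the ethyl group and a formal positive charge, and Br2 is a bromide anion.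

How long are the two bonds at the saddle point? The bromoethane comes with C5-Br2 at 1.96 Å at the start of the path. The computation shows N9-C5 measuring 1.93 Å and C5-Br2 at 2.57 Å in the transition structure. For the new bond, the product structure has N9-C5 at 1.49 Å at the end of the path.

What do these lengths amount to in bonding? Here charges and Wiberg bond orders were taken from GFN2-xTB. The saddle point has N9-C5 with a bond order of 0.40 in the transition structure and C5-Br2 with a bond order of 0.47.

Which partner gives electrons to the other? The substrate has given up charge at the saddle point, and the bromoethane has taken up charge at the transition state.

How high is this saddle point? Numbers mean gas-phase electronic energy, counted from the complex of both partners, if nothing else is said. The origin of both geometries and energies is a neural network potential, OrbMol v2. The climb to it comes out as a 34.1 kcal/mol barrier. The path began from a single initial conformer. The potential imitates ωB97M-V with def2-TZVPD.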